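Start with what the drawings settle. `C[Si](C)(C)[C:6]1=[C:9](Cl)[C:10](=[O:7])[C:8](=[O:4])[O:1]1` and `CC(=O)c1ccc([C:6]2=[C:9](Cl)[C:10](=[O:7])[C:8](=[O:4])[O:1]2)cc1` share a five-membered ring of O1, C6, C9, C10 and C8, with chlorine on C9, O7 on C10 and O4 on C8. They differ in one place: C6 carries a trimethylsilyl group in the first and a 4-acetylphenyl group in the second. Both members run the same change, written here for the first: `C[Si](C)(C)[C:6]1=[C:9](Cl)[C:10](=[O:7])[C:8](=[O:4])[O:1]1>>C[Si](C)(C)[C:6]([C:9](Cl)=[C:10]=[O:7])=[O:1].[C-:8]#[O+:4]`. O1-C8 breaks and C8-C10 breaks, and C8 departs with O4 as `[C-]#[O+]`. In the ring that remains open, O1-C6 rises to a double bond, C9-C6 drops to a single bond and C10-C9 rises to a double bond. C6 keeps all its neighbours. The varied group therefore sits on an atom that loses no bond, next to O1, which does lose one.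

What has to be known? Does a group in that position touch the barrier at all, and in which direction? Does it reach O1-C8, or C8-C10, or neither?

Any answer needs a stated energy scale: the level is ωB97M-V/def2-TZVP//B3LYP-D3(BJ)/def2-SVP in the gas phase and the energies are given in electronic energy, unless something else is named; a barrier is counted from the reactant at its lowest located minimum. For the barrier itself, from the 4-acetylphenyl member to the trimethylsilyl member the barrier in electronic energy above the reactant at its lowest located minimum at ωB97M-V/def2-TZVP//B3LYP-D3(BJ)/def2-SVP in the gas phase goes up by 1.3 kcal/mol, from 32.6 kcal/mol to 33.9 kcal/mol.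

One pair of barriers says nothing yet about the structures at the saddle points, so those come next. One optimised structure has lengths of 2.15 Å for O1-C8 and 2.20 Å for C8-C10 at the transition state of the trimethylsilyl member. The other has lengths of 2.17 Å for O1-C8 and 2.15 Å for C8-C10 at the transition state of the 4-acetylphenyl member.

Lengths alone do not tell how far a bond has changed, and that calls for a measure: the bond orders are of Wiberg's kind, in the IAO basis, at B3LYP-D3(BJ)/def2-SVP. Begin with O1-C8, the breaking bond whose oxygen is attached to C6. Does the group leave a mark there? The two members are about the same in the O1-C8 distance, the share of its change in bond order that O1-C8 has made and the share of its change in bond order that C8-C10 has made, all at the transition state.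

That leaves the length of C8-C10, the breaking bond at the far side of C8: C8-C10 at the transition state of the trimethylsilyl member, 2.20 Å, is longer than that bond at the transition state of the 4-acetylphenyl member, 2.15 Å.

Which breaking bond has come further within a single member? For one of the pair there is an answer: at the transition state of the 4-acetylphenyl member, O1-C8 is further along than C8-C10.

Do the saddle points stand nearer the reactant or the products? The transition state is late in both members.

And where does each member finish, once the two product molecules are apart? The reaction energy in electronic energy between the separate, relaxed molecules of the two sides at ωB97M-V/def2-TZVP//B3LYP-D3(BJ)/def2-SVP in the gas phase for the trimethylsilyl member, 22.8 kcal/mol, is higher than that for the 4-acetylphenyl member, 20.1 kcal/mol.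

A sceptic still has to check the pair of barriers from the geometry optimisations themselves: the barrier in electronic energy above the reactant at its lowest located minimum at B3LYP-D3(BJ)/def2-SVP in the gas phase for the trimethylsilyl member, 33.1 kcal/mol, is lower than that for the 4-acetylphenyl member, 35.0 kcal/mol.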